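Let us draw the two molecules on the board and read them slowly. Both, `[O:1]=[C:9]1[CH2:4][C:5](c2ccccc2)=[C:2](C(F)(F)F)[CH2:6]1` and `CCC(=O)[C:2]1=[C:5](c2ccccc2)[CH2:4][C:9](=[O:1])[CH2:6]1`, are five-membered ring ketones with one double bond in the ring. The carbonyl carbon C9 lies between the methylene carbons C4 and C6. The ring double bond joins C2 and C5. C5 carries a phenyl group in both members, and C2 carries the group we vary: trifluoromethyl in one member, propanoyl in the other.

We write the step out as `FC(F)(F)[C:2]1=[C:5](c2ccccc2)[CH2:4][C:9](=[O:1])[CH2:6]1>>[O+:1]#[C-:9].FC(F)(F)[C:2]([C:5](c1ccccc1)=[CH2:4])=[CH2:6]`. C4-C9 and C6-C9 break, and carbon monoxide leaves. C4-C5 and C2-C6 rise to double bonds, C9-O1 rises to a triple bond, and C5-C2 drops to a single bond. So the varied group stands on C2, an atom whose bonds change order, and C2 is bonded to C6, which gives up its bond to C9.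

What would one look for from the drawings alone? The forecaster reasoned that whatever stabilised the delocalised electrons of the forming diene would lower the barrier. It expected the propanoyl group to extend conjugation across a larger pi system. In the forecaster's view the trifluoromethyl group would offer no pi acceptance and would pull electron density out of the weakening bonds. The forecaster concluded that the propanoyl member would have the lower barrier, and it guessed the size of the gap.

Unless something else is named, an energy here is an electronic energy at ωB97M-V/def2-TZVP on geometries from B3LYP-D3(BJ)/def2-SVP in the gas phase, and a barrier is counted from the reactant at its lowest located minimum. On the direction of the effect, the blind forecast that the propanoyl member would have the lower barrier holds: the barrier in electronic energy above the reactant at its lowest located minimum at ωB97M-V/def2-TZVP//B3LYP-D3(BJ)/def2-SVP in the gas phase for the propanoyl member, 55.1 kcal/mol, is lower than that for the trifluoromethyl member, 56.7 kcal/mol. The blind forecast of 1.5 kcal/mol for the gap by which the propanoyl member would lie below the other, both barriers taken in electronic energy above the reactant at its lowest located minimum at ωB97M-V/def2-TZVP//B3LYP-D3(BJ)/def2-SVP in the gas phase, came out 0.1 kcal/mol too small, which counts as a hit. Going from the trifluoromethyl member to the propanoyl member, the barrier in electronic energy above the reactant at its lowest located minimum at ωB97M-V/def2-TZVP//B3LYP-D3(BJ)/def2-SVP in the gas phase of the propanoyl member lies 1.6 kcal/mol below that of the trifluoromethyl member.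

Now we turn to the two transition states and take the breaking bonds one at a time. The bond orders are of Wiberg's kind, in the IAO basis and the charges are IAO charges, at B3LYP-D3(BJ)/def2-SVP. C6 is the methylene carbon bonded to C2. We ask about C6-C9, then about C4-C9. The trifluoromethyl member has a C6-C9 distance of 2.12 Å at the transition state of the trifluoromethyl member, and the propanoyl member has a C6-C9 distance of 2.09 Å at the transition state of the propanoyl member. For the other breaking bond, C4-C9 at the transition state of the propanoyl member, 2.18 Å, is longer than that bond at the transition state of the trifluoromethyl member, 2.12 Å.

How do the two bonds stand within each member? C4-C9 at the transition state of the trifluoromethyl member, 2.12 Å, and C6-C9, 2.12 Å, are about the same, and C4-C9 and C6-C9 are about equally far along at the transition state of the trifluoromethyl member. In the propanoyl member, C6-C9 at the transition state of the propanoyl member, 2.09 Å, is shorter than C4-C9, 2.18 Å. The transition state is central in both members. The two members are about the same in the charge on C4, the charge on C6 and the charge on C9, all at the transition state.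

Next we step back from the bonds and look at where the step ends, with the diene and carbon monoxide apart: the reaction energy in electronic energy between the separate, relaxed molecules of the two sides at ωB97M-V/def2-TZVP//B3LYP-D3(BJ)/def2-SVP in the gas phase for the trifluoromethyl member, 25.9 kcal/mol, and that for the propanoyl member, 26.1 kcal/mol, are about the same. One more pair of barriers goes on the board: the barrier in electronic energy above the reactant at its lowest located minimum at B3LYP-D3(BJ)/def2-SVP in the gas phase for the propanoyl member, 53.5 kcal/mol, is lower than that for the trifluoromethyl member, 55.6 kcal/mol.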